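`C/[C:9](N)=[C:5](/O)[CH:6]=[O:2]`

The ring in which the bonds change has four members: C9, C5, C6 and O2. In the reactant `C/[C:9](N)=[C:5](/O)[CH:6]=[O:2]` these atoms form an open chain. C9, which carries a methyl group and an amino group, is joined by a double bond to C5, which carries a hydroxyl group. C5 is joined by a single bond to the aldehyde carbon C6, and C6 is doubly bonded to O2. In the product `C[C@@:9]1(N)[O:2][CH:6]=[C:5]1O` the chain is closed, and the ring holds one oxygen and three carbons.

The drawn structures fix what must happen. C9-O2 forms, and this is the only new bond. C5-C9 drops to a single bond. C5-C6 rises to a double bond. C6-O2 drops to a single bond. C9 ends with four single bonds, to its methyl group, its amino group, C5 and O2, and so becomes a stereocentre.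

Three questions remain open for this case. How does the distance between the two chain ends C9 and O2 develop along the path? Where on the path does the transition state lie? How high is the barrier?

Two conventions are needed for the discussion. For the energies, energies are given in electronic energy at B3LYP-D3(BJ)/def2-SVP in the gas phase, unless something else is named, and a barrier is counted from the minimum at the reactant end of the path. For the bonding, the bond orders are of Wiberg's kind, in the IAO basis. On the overall form of the profile, the path has a single stage.

The quantity to watch in the molecule is the contact between the aldehyde oxygen and the substituted alkene carbon. The calculation gives a point near the reactant end of the stretch: at 23% of the stretch of the path in which the bonds change the electronic energy at B3LYP-D3(BJ)/def2-SVP in the gas phase is 41.4 kcal/mol above the minimum at the reactant end of the path, with C9-O2 at 2.24 Å (bond order 0.20).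

Where does the top of the profile lie? According to the calculation, the transition state comes at 45% of the stretch of the path in which the bonds change. In addition, judged by how far the bond changes have come, the transition state is central. And where on this scale does the new bond stand? According to the calculation, C9-O2 reaches half of its change at 54% of the stretch of the path in which the bonds change.

How high is the top? For the closure the calculation gives a barrier of 43.3 kcal/mol in electronic energy above the minimum at the reactant end of the path at B3LYP-D3(BJ)/def2-SVP in the gas phase. A single-point treatment on the same geometries gives a barrier of 40.2 kcal/mol in electronic energy above the minimum at the reactant end of the path at ωB97M-V/def2-TZVP//B3LYP-D3(BJ)/def2-SVP in the gas phase.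

What remains is the product end of the stretch, where the four atoms stand as a closed ring and the interest lies in the state of the new bond and in the energy that the calculation assigns to the molecule there. The other three bonds of the ring are described here only through the drawn structures. For the ring-closing contact, the calculation gives a definite statement: at 100% of the stretch of the path in which the bonds change the electronic energy at B3LYP-D3(BJ)/def2-SVP in the gas phase is 36.9 kcal/mol above the minimum at the reactant end of the path, with C9-O2 at 1.54 Å (bond order 0.78).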